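`COC(=O)[CH:4]=[N+:7]=[N-:3].FC(F)(F)[C:6]#[N:1]`

C4-C6 and N3-N1 are the two bonds to make in `COC(=O)[CH:4]=[N+:7]=[N-:3].FC(F)(F)[C:6]#[N:1]>>COC(=O)[C@@H:4]1[N:7]=[N:3][N:1]=[C:6]1C(F)(F)F`. The step drawn here, read from left to right, is a 1,3-dipolar cycloaddition of a diazo compound to a cyano group. On the left stand two molecules. One of them, `COC(=O)[CH:4]=[N+:7]=[N-:3]`, is a methyl ester with the diazo unit on the carbon next to its carbonyl group. That carbon is C4, and it also carries one hydrogen. C4 is double-bonded to N7, which bears a formal plus charge, and N7 is double-bonded to the end nitrogen N3, which bears a formal minus charge. The other molecule, `[N:1]#[C:6]C(F)(F)F`, is trifluoroacetonitrile: C6 carries the trifluoromethyl group and is triple-bonded to N1. On the right stands one molecule, `COC(=O)[C@@H:4]1[N:7]=[N:3][N:1]=[C:6]1C(F)(F)F`. The new bond C4-C6 joins the two carbons, and the new bond N3-N1 joins the end nitrogen of the diazo unit to the nitrile nitrogen. These two bonds close a five-membered ring of C4, N7, N3, N1 and C6. No bond is gone outright in the drawing: C4-N7 drops to a single bond, and C6-N1, triple on the left, is drawn double on the right. The product is drawn with no formal charges, and C4 is drawn as a stereocentre of one configuration. The level is B3LYP-D3(BJ)/def2-SVP in the gas phase, for geometries and harmonic frequencies too; throughout this class two molecules become one; the two reaction energies told here are taken between the separate, relaxed molecules of the two sides, as the product side's energy less the reactant side's. In electronic energy the reaction energy is -8.6 kcal/mol, with zero-point energy -5.3 kcal/mol: this step's correction comes to +3.3 kcal/mol. The correction is a change in zero-point energy, the energy that every vibration keeps even at absolute zero: one molecule made from two has more vibrations than the two had together. For the 22,029 computed steps of whatever class in which two molecules become one, the largest with 28 non-hydrogen atoms, the median correction is +4.5 kcal/mol, four in five from +3.4 kcal/mol to +5.6 kcal/mol; for a similar step of a class not counted here: add 4.5 kcal/mol to its electronic reaction energy; margin 1.1 kcal/mol. That count is mostly of cycloadditions, though, and a whole class of any kind can lie outside its margin. Narrowed to this class (63 counted steps) the median correction is +4.0 kcal/mol and four in five fall between +3.2 kcal/mol and +4.6 kcal/mol; this step lies inside that range. Knowing the class sharpens the estimate: add 4.0 kcal/mol to the electronic reaction energy of a further step to reach the one with zero-point energy, margin 0.8 kcal/mol (how far that range reaches from its median); both margins are on the correction between the two kinds of energy, neither on the level's own error. On this step the coarser rule gives -4.1 kcal/mol against -5.3 kcal/mol computed: 1.2 kcal/mol apart, outside the coarser rule's margin of 1.1 kcal/mol. By the class's rule the estimate is -8.6 kcal/mol plus 4.0 kcal/mol, or -4.6 kcal/mol: a gap of 0.7 kcal/mol to the computed -5.3 kcal/mol, inside that rule's margin of 0.8 kcal/mol; of the two the class's rule lands nearer.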